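The forecaster thought of one link on seeing these structures: the sulfur-oxygen single bond of the reactant should be weak. Let us write the step up on the board: `c1ccc(C[S:8][O:2][CH2:4][C:5]#[CH:3])cc1>>c1ccc(C[S@:8]([CH:3]=[C:5]=[CH2:4])=[O:2])cc1`. As drawn, from left to right, this step is a [2,3]-sigmatropic rearrangement of a propargylic sulfenate to an allenyl sulfoxide.

Let us read the drawing together, atom by atom. S8 carries the benzyl group and is bound to O2. O2 is bound to the methylene carbon C4. C4 is joined to C5, and C5 is triple-bonded to the terminal carbon C3. On the right of the arrow, C3-S8 forms and C4-O2 breaks. O2-S8 rises to a double bond, and so does C5-C4. C3-C5 goes from a triple to a double bond, and the three carbons now make an allene chain on sulfur.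

Now we follow the forecaster's line of thought. The forecaster reasoned that the sulfoxide group of the product should be strong and highly polarized. It reasoned that this gain would outweigh the cost of the other bond changes, so the step should be strongly exothermic. A step of that kind should pass through a transition state that looks like the reactant. The forecaster judged that the transition state would be early. The carbon-oxygen bond would then be stretched only modestly, and the new carbon-sulfur bond would still be long. It guessed a figure for each of these two lengths. The forecaster expected the step to go readily, and it guessed a barrier to match.

We turn now to the calculation. The level is ωB97M-V/def2-TZVP//B3LYP-D3(BJ)/def2-SVP in the gas phase and the energies are given in enthalpy, unless something else is named; a barrier is counted from the reactant at its lowest located minimum. For the overall change we have a -5.6 kcal/mol reaction energy in enthalpy between the separate, relaxed molecules of the two sides at ωB97M-V/def2-TZVP//B3LYP-D3(BJ)/def2-SVP in the gas phase. The path has a single stage. The climb to the saddle point comes out as a 21.3 kcal/mol barrier in enthalpy above the reactant at its lowest located minimum at ωB97M-V/def2-TZVP//B3LYP-D3(BJ)/def2-SVP in the gas phase. The blind forecast of 19.0 kcal/mol for the barrier in enthalpy above the reactant at its lowest located minimum at ωB97M-V/def2-TZVP//B3LYP-D3(BJ)/def2-SVP in the gas phase lies 2.3 kcal/mol under the calculated value.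

Next we take the lengths, one bond at a time. The optimised product has C3-S8 at 1.83 Å at the product end of the path. The saddle point has C3-S8 at 2.29 Å at the transition state. The forecast of 2.35 Å for C3-S8 is 0.06 Å longer than the calculated value and counts as a hit.

The carbon-oxygen bond is our other length. We begin from C4-O2 at 1.43 Å at the reactant end of the path. At the saddle point we find C4-O2 at 1.82 Å at the transition state. The forecast of 1.95 Å for C4-O2 is 0.13 Å longer than the calculated value and counts as a hit.

Where does the charge sit as the atoms move? Charges are IAO charges and bond orders are Wiberg bond orders in the IAO basis, at B3LYP-D3(BJ)/def2-SVP. At sulfur we write S8 with a charge of 0.33 e at the reactant end of the path beside S8 with a charge of 0.65 e at the transition state. At oxygen we write O2 with a charge of -0.50 e at the reactant end of the path beside O2 with a charge of -0.63 e at the transition state. At the alkyne end we write C3 with a charge of -0.21 e at the reactant end of the path beside C3 with a charge of -0.25 e at the transition state. At the methylene end we write C4 with a charge of -0.05 e at the reactant end of the path beside C4 with a charge of -0.12 e at the transition state.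

What about the bonds that are neither made nor broken? The saddle point has a C5-C4 bond order of 1.37, an O2-S8 bond order of 1.11 and a C3-C5 bond order of 2.37. The two bonds that change partners come next, with a C3-S8 bond order of 0.41 and a C4-O2 bond order of 0.53. How far has each of them come? C3-S8 has covered 49% of the way to its product bond order. C4-O2 has covered 45% of the way to its product bond order. At the transition state, C3-S8 and C4-O2 are about equally far along. On average the two forming and breaking bonds stand at 47% of their change in bond order at the transition state. That leaves the look of the transition state: the blind forecast that the transition state would be early does not hold: the saddle point is central.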